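Question: which bonds change in the step `Br[C@@H:3]1[CH2:8][CH:1]=[N:4]1>>Br/[CH:3]=[N:4]\[CH:1]=[CH2:8]`, and how high is its barrier?

Answer: C8-C3 breaks, C8-C1 rises to a double bond, N4-C3 rises to a double bond, and C1-N4 drops to a single bond. The reactant `Br[C@@H:3]1[CH2:8][CH:1]=[N:4]1` is a four-membered ring of C3, C8, C1 and N4. C3 carries the bromine and one hydrogen, C8 is a methylene group, C1 carries one hydrogen, and the ring holds one double bond, between C1 and N4. The product `[CH2:8]=[CH:1]/[N:4]=[CH:3]\Br` is an open chain in the atom order C3, N4, C1, C8, with a double bond at each end of the chain and a single bond in its middle.

The step is therefore a ring opening, and C8-C3 is the ring bond that is lost. Two curved arrows draw the whole change: one takes the electron pair of C8-C3 into C8-C1, the other takes the second pair of C1-N4 into N4-C3. Every hydrogen stays on its carbon, the bromine stays on its carbon, and C8 ends up as the methylene end of the chain. The count of double bonds goes from one to two.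

C3 is a stereocentre in the reactant as drawn, with bromine, hydrogen, C8 and N4 as its four different partners. In the product it is a carbon of a double bond, and the bromine and C1 are drawn on the same side of the double bond between C3 and N4.

What remains to be answered is the height of the saddle point that lies between the ring and the chain.

Each number in a solvent rests on single points at the gas-phase geometries, in electronic energy at B3LYP-D3(BJ)/def2-SVP, and is set against the gas phase; the barrier is counted from the minimum at the reactant end of the path; up to 0.5 kcal/mol counts as about the same.

For this ring opening the calculation finds a barrier of 41.0 kcal/mol in the gas phase.

C8 is the atom that parts from C3, and C1 is its remaining ring neighbour.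

With the conductor-like model, acetonitrile raises the barrier by 1.3 kcal/mol; toluene raises it by 0.7 kcal/mol.

N4 stands between C3 and C1 at both ends of the step.

With SMD, acetonitrile raises the barrier by 2.6 kcal/mol; toluene raises it by 1.7 kcal/mol.

For acetonitrile SMD leaves the barrier 1.3 kcal/mol above the conductor-like model's, the larger of the two gaps between the models.

The charges are IAO charges.

The labelled atoms are, as drawn, the ring carbons C3, C8 and C1 and the ring nitrogen N4: C8-C3 breaks, C8-C1 rises to a double bond, N4-C3 rises to a double bond, and C1-N4 drops to a single bond.

At the transition state the labelled atoms bear about as much charge, signs aside, as at the reactant end of the path.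

Take 100 steps computed alike whose labelled atoms bear about as much charge, signs aside, at the transition state: acetonitrile in the conductor-like model lowers the barrier in 51 of them, leaves it about the same in 33 and raises it in 16; this step is among the 16 with the higher barrier; in SMD acetonitrile raises this step's barrier.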